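In `[H]/N=C(\C[CH2:1]C)[C:5](=O)[OH:7]` the reacting carbon C1 is a methylene of the propyl chain: it carries a methyl group on one side and a further methylene on the other, and that methylene leads to the imine carbon. The imine carbon in turn bears the carboxylic acid group, whose carbon is C5 and whose hydroxyl oxygen is O7. The labelled reaction is `[H]/N=C(\C[CH2:1]C)[C:5](=O)[OH:7]>>[H]/N=C1\C[CH:1](C)[C:5]1=O.[OH2:7]`.

Which bonds must change? C1-C5 forms and O7-H1 forms, while C1-H1 breaks and C5-O7 breaks. The products are `[H]/N=C1\C[CH:1](C)[C:5]1=O`, in which a ring of four carbon atoms has closed, and water. At the transition state the reacting atoms C1, H1, O7 and C5 form a ring of four atoms.

What would one expect from the structures alone? The forecaster reasoned that nothing on C1 would help to loosen its hydrogen. It thought the hydroxyl group on C5 should be a poor leaving group, and it reasoned that the only proton on offer would be the one taken from carbon. A four-centre exchange of strong single bonds was expected to be among the costliest of one-step processes, and the forecaster argued that the small ring of the product would add a penalty of its own. The barrier was therefore expected to be very high.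

The forecaster judged that the product side should lie high in energy, so it expected a late transition state. It reasoned that C1-H1 would have to give way before C5-O7, since C1 should reach C5 only once its hydrogen had shifted toward oxygen. The forecaster pictured water leaving only afterwards, and it concluded that the path would run in two stages.

How high is the climb? As a convention, what follows is electronic energy at B3LYP-D3(BJ)/def2-SVP in the gas phase wherever nothing else is named, with each barrier counted from the minimum at the reactant end of the path. For this step the calculation finds an 87.3 kcal/mol barrier in electronic energy above the minimum at the reactant end of the path at B3LYP-D3(BJ)/def2-SVP in the gas phase. Beside it stands an 88.8 kcal/mol barrier in electronic energy above the minimum at the reactant end of the path at ωB97M-V/def2-TZVP//B3LYP-D3(BJ)/def2-SVP in the gas phase. On the height, the blind forecast of 85.0 kcal/mol for the barrier in electronic energy above the minimum at the reactant end of the path at B3LYP-D3(BJ)/def2-SVP in the gas phase came out 2.3 kcal/mol too low.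

Where do the four atoms stand in the middle of the path? Here bond orders are Wiberg bond orders in the IAO basis. The thing to look at is the hydrogen between C1 and O7, and the two bonds at C5: at 50% of the stretch of the path in which the bonds change the electronic energy at B3LYP-D3(BJ)/def2-SVP in the gas phase is 85.7 kcal/mol above the minimum at the reactant end of the path, with C1-C5 at 2.10 Å (bond order 0.43), O7-H1 at 1.08 Å (0.58), C1-H1 at 1.61 Å (0.20), C5-O7 at 1.83 Å (0.39).

Where does the transition state lie? The transition state lies at 46% of the stretch of the path in which the bonds change. As to its position, the blind forecast that the transition state would be late does not hold: judged by how far the bond changes have come, the transition state is central.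

Do the two breaking bonds go one after the other? C1-H1 reaches half of its change at 41% of the stretch of the path in which the bonds change, and C5-O7 reaches half of its change at 40% of that stretch. Concerning the sequence, the blind forecast that C1-H1 would change before C5-O7 along the path stays open: the calculation does not settle it.

Does the path divide? The forecast that the path would run in two stages does not hold: along the path the bonds change in one stage.

What remains at the product end? There the question is how close the carbon ring is to its final shape and how much contact the departing water keeps with C5: at 99% of the stretch of the path in which the bonds change the electronic energy at B3LYP-D3(BJ)/def2-SVP in the gas phase is 49.2 kcal/mol above the minimum at the reactant end of the path, with C1-C5 at 1.67 Å (bond order 0.85), O7-H1 at 0.97 Å (0.86), C1-H1 at 2.26 Å (0.01), C5-O7 at 2.17 Å (0.12).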